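`O=C[C:4]#[N+:7][S-:6].O=C(C1CC1)[CH:8]=[CH2:1]`

Which bonds change when the two molecules of this step combine, and what barrier does the step have, by itself and among steps of its class?

A formyl group sits on C4 and a cyclopropyl ketone carbonyl sits on C8 in the reaction `O=C[C:4]#[N+:7][S-:6].O=C(C1CC1)[CH:8]=[CH2:1]>>O=C[C:4]1=[N:7][S:6][CH2:1][C@H:8]1C(=O)C1CC1`. As drawn, from left to right, this step is a 1,3-dipolar cycloaddition of a nitrile sulfide to an alkene.

One molecule, `O=C[C:4]#[N+:7][S-:6]`, is formyl nitrile sulfide. Its formyl carbon is bonded to C4, C4 is triple-bonded to N7, and N7 is bonded to S6. N7 carries a formal positive charge and S6 a formal negative charge, and C4 bears no hydrogen. The other molecule, `[CH2:1]=[CH:8]C(=O)C1CC1`, is cyclopropyl vinyl ketone. Its carbon-carbon double bond joins C8 and C1. C8 bears one hydrogen and the ketone carbonyl, whose far side holds the three-membered ring, and C1 is a methylene end with two hydrogens.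

Two bonds form. C4-C8 joins the carbon with the formyl group to the carbon with the ketone, and S6-C1 joins the sulfur to the methylene end. C4-N7 drops to a double bond, and C8-C1 drops to a single bond.

The product, `O=C[C:4]1=[N:7][S:6][CH2:1][C@H:8]1C(=O)C1CC1`, holds a new five-membered ring made up of C4, N7, S6, C1 and C8. N7 and S6 bear no formal charge in it, C1 is a ring methylene bonded to sulfur, and C8 is a stereocentre, drawn with one configuration, that bears hydrogen and the ketone.

Electronic energies in the gas phase, barriers from the complex of the two partners; both levels on geometries from B3LYP-D3(BJ)/def2-SVP. The two molecules first bind to a complex that lies 2.2 kcal/mol below them at B3LYP/def2-SVP; from the separated molecules the saddle point stands at 8.0 kcal/mol: the barriers here count from the complex, where the climb starts. The depth of the complex is no sharp number here: in a double-zeta basis close partners borrow each other's basis functions, and that lowers both the complex and the transition state by a few kcal/mol against the separated molecules. Between B3LYP/def2-SVP and B3LYP-D3(BJ)/def2-SVP this step's barrier moves by -1.6 kcal/mol: from 10.2 kcal/mol to 8.6 kcal/mol. The class's own record, 667 steps computed alike: a median move of -2.7 kcal/mol, eight of ten from -3.8 kcal/mol to -1.2 kcal/mol: this step lies inside that span. What to allow for on a next step of this class computed alike: 1.5 kcal/mol around the barrier at B3LYP/def2-SVP with the class's median added, as in eight of ten or more of these steps. For this step the sum is 7.5 kcal/mol and the barrier at B3LYP-D3(BJ)/def2-SVP 8.6 kcal/mol: 1.1 kcal/mol apart, within the allowance; without the median added the miss is 1.6 kcal/mol; this step is itself among the 667 steps counted.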